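In the reaction as drawn, `C/[CH:6]=[CH:1]/[CH:4]=[CH:2]\[C:7](c1ccco1)=[C:8]=O>>C[C@H:6]1[CH:1]=[CH:4][CH:2]=[C:7](c2ccco2)[C:8]1=O`, a methyl group sits on C6 at the outer end of the chain, and a furan ring sits on C7, attached through the ring carbon next to its oxygen. C1, C4 and C2 each bear one hydrogen, C6 bears one beside its methyl group, and C8 bears only its oxygen. The reactant is an open chain of six carbons, running C6, C1, C4, C2, C7, C8. It holds two carbon-carbon double bonds, C1-C6 and C2-C4, and it ends in a ketene, in which C7 is doubly bonded to C8 and C8 doubly bonded to oxygen. The two ends of the chain join as C8-C6 forms, the one new bond of the step. C8-C7 drops to a single bond, and C1-C6 and C2-C4 each drop to a single bond as well. C4-C1 and C7-C2 each rise to a double bond. The product is a cyclic ketone whose new six-membered ring is made of carbon alone. In it, C6 is a saturated carbon and C8 a ketone carbon.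

33 reactions that we have computed ourselves make up a card (the numbers of one class's reactions, counted together) of this reaction's class: each is, as drawn, a six-electron ring closure of a dienylketene to a cyclohexa-2,4-dienone; all of them start from a dienylketene with an (E) methyl group on the diene's end carbon and a group on the ketene's outer carbon. Electronic energies throughout, at ωB97M-V/def2-TZVP//B3LYP-D3(BJ)/def2-SVP in the gas phase; barriers are measured from the minimum at the reactant end of the path. From 4.7 kcal/mol to 10.9 kcal/mol run the middle eight tenths of the card's barriers; the median of all is 8.9 kcal/mol. With each member left out in turn, the median of the others misses its barrier by 1.6 kcal/mol on the mean and comes within two kcal/mol for 67% of them. The other members' median gives this reaction 9.0 kcal/mol. Calculated, this reaction's barrier is 8.8 kcal/mol. Of the card's barriers eight in ten fill a range, and this one lies inside it. The estimate stands 0.2 kcal/mol too high, which is smaller than the 1.6 kcal/mol that the card errs by on the mean. At the saddle point, in eight of ten of the card's reactions C8-C6 measures between 2.16 Å and 2.32 Å; the card's estimate is 2.23 Å, the calculated length 2.24 Å.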